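What happens to this N-vinyl nitrile imine in the step drawn here, and how does its hydrogen get across?

Let us begin at the reactant end of the path, with the whole step written out: `CC(C)(C)[C:7]#[N+:5][N-:10][C:9](C)=[C:3](C)[CH3:1]>>CC(C)(C)/[CH:7]=[N:5]/[N:10]=[C:9](/C)[C:3](C)=[CH2:1]`. The step drawn here, read from left to right, is a [1,6] shift of hydrogen from a methyl group, cis to the dipole on the far carbon of the vinyl group, to the nitrile carbon of an N-vinyl nitrile imine, giving an azine. This shift is one of two rival steps of this nitrile imine, and this calculation does not show it to beat the other, ring closure to a 4H-pyrazole.

Take the left side slowly. C7 carries the tert-butyl group and is triply bonded to N5. N5 bears a positive formal charge, and N10, its neighbour, bears a negative one. N10 is joined to C9, which carries a methyl group and is double-bonded to C3. C3 carries two carbon groups of its own: a plain methyl group and C1, the methyl carbon that holds H1.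

Now the right side. The former H1 sits on C7, which is double-bonded to N5. N5 is joined by a single bond to N10, and N10 is double-bonded to C9. C3 is single-bonded to C9 and carries C1 as a methylene end. This side has no formal charges.

Count along the chain from C1 through C3, C9, N10 and N5 to C7, and you reach six atoms. Two bonds are drawn as the ones that form or break: H1-C1 breaks and H1-C7 forms. The drawing asks for changes along the chain as well: C1-C3 rises to a double bond, C9-N10 rises to a double bond, and C3-C9 drops to a single bond.

We can now walk along the path, and two conventions apply from here on. Unless the sentence names something else, read every energy as electronic energy at B3LYP-D3(BJ)/def2-SVP in the gas phase and every barrier as measured from the minimum at the reactant end of the path. Also, by bond order is meant the Wiberg bond order in the IAO basis.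

Where does the transition state lie? 50% of the stretch of the path in which the bonds change lies before the transition state. Look there at H1, between C1 and C7: 50% into the stretch of the path in which the bonds change, the electronic energy at B3LYP-D3(BJ)/def2-SVP in the gas phase stands at 18.7 kcal/mol above the minimum at the reactant end of the path; H1-C7 is 1.40 Å long (bond order 0.41), H1-C1 is 1.33 Å long (0.51).

How high is the barrier? The calculation gives a barrier of 18.7 kcal/mol at B3LYP-D3(BJ)/def2-SVP in the gas phase, in electronic energy, above the minimum at the reactant end of the path. Beside it stands a barrier of 21.8 kcal/mol at ωB97M-V/def2-TZVP//B3LYP-D3(BJ)/def2-SVP in the gas phase, in electronic energy, above the minimum at the reactant end of the path.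

How far have the two bonds to H1 changed at that transition state? The two forming and breaking bonds have made 45% of their change in bond order at the transition state, on average: by that measure (under 40% early, over 60% late) it is central; where it lies on the way, in per cent of the stretch, is another measure. The path has a single stage.

Now return to H1 on the far side of the transition state, with C7 and C1 as its neighbours: 93% into the stretch of the path in which the bonds change, the electronic energy at B3LYP-D3(BJ)/def2-SVP in the gas phase stands at 3.6 kcal/mol above the minimum at the reactant end of the path; H1-C7 is 1.10 Å long (bond order 0.86), H1-C1 is 1.99 Å long (0.05). The point at 93% of that stretch is not the path's end: its energy stands 27.8 kcal/mol above the minimum at the product end of the path. The step as a whole carries a -24.2 kcal/mol reaction energy at B3LYP-D3(BJ)/def2-SVP in the gas phase, in electronic energy, between the minima at the two ends of the path.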